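Which bonds must be made and broken in `COc1ccc([NH2+:6][BH3-:3])cc1.[CH2:9]=[O:8]>>COc1ccc([NH:6][BH2:3])cc1.[CH3:9][OH:8]`, and how does the computed barrier of this step stand within its class?

The step drawn here, read from left to right, is a transfer of two hydrogens from an amine borane to a carbonyl group.

The bonds to be made are H6-O8 and H3-C9, and the bonds to be broken are H6-N6 and B3-H3. H6 passes from N6 to O8, and H3 passes from B3 to C9. C9-O8 drops to a single bond. In the amine borane, N6 carries a formal positive charge and bears B3, H6, a further hydrogen and an aromatic ring, whose para position holds a methoxy group. B3 carries a formal negative charge and bears N6, H3 and two further hydrogens. The carbonyl partner is formaldehyde, in which C9 bears two hydrogens and is double-bonded to O8. In the boron-containing product, N6 bears B3, the aromatic ring and one hydrogen, B3 bears N6 and two hydrogens, and both atoms are drawn with no formal charge. The other product is methanol, with the former H3 on C9 and the former H6 on O8.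

The zero of every barrier is the separated molecules; the geometries are those optimised in the gas phase, and a solvent model enters by single-point energies on them; all barriers rest on electronic energies from B3LYP-D3(BJ)/def2-SVP. From a conductor-like polarizable continuum model of acetonitrile to the SMD (solvation model based on density) continuum model of acetonitrile this step's barrier goes from 2.6 kcal/mol to 3.4 kcal/mol: the change of model shifts the barrier by +0.8 kcal/mol. Among the steps counted for the class, 292 in all, the median shift of the barrier is +1.4 kcal/mol; eight of ten lie between +1.1 kcal/mol and +1.6 kcal/mol; this step belongs to those counted and lies below that span. As for a further step of this class, the class's rule gives that step's barrier in the SMD model of acetonitrile as the one in the conductor-like model of acetonitrile plus 1.4 kcal/mol, plus or minus 0.3 kcal/mol, the farthest that the span runs from its median; such a margin leaves each model's own error aside. For the step at hand, 2.6 kcal/mol plus 1.4 kcal/mol gives 4.0 kcal/mol, beside 3.4 kcal/mol computed in the SMD model of acetonitrile, and that leaves 0.6 kcal/mol, outside the margin; had nothing been added, 0.8 kcal/mol would lie between the two. For steps of this kind the more reliable ωB97M-V/def2-TZVP puts the gas-phase barrier about 6 kcal/mol higher than B3LYP-D3(BJ)/def2-SVP does.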